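Which bonds change in the step `[CH:2]#[N+:5][NH-:3].C[C:8]#[C:6]C#N>>C[c:8]1[nH:3][n:5][cH:2][c:6]1C#N`, and how high is its barrier? In `[CH:2]#[N+:5][NH-:3]` the carbon C2 carries one hydrogen and is joined by a triple bond to N5, which bears the positive formal charge; N3, at the other end of the chain, carries one hydrogen and the negative formal charge. In `C[C:8]#[C:6]C#N` a triple bond joins C8 and C6: C8 carries a methyl group and C6 carries a cyano group. The step drawn here, read from left to right, is a 1,3-dipolar cycloaddition of a nitrile imine to an alkyne. The reacting atoms are C2, N5 and N3 of the nitrile imine and C6 and C8 of the alkyne. Two bonds form, both between the two molecules: C2-C6 joins the hydrogen-bearing carbon end of the nitrile imine to the cyano-bearing carbon of the alkyne, and N3-C8 joins the hydrogen-bearing nitrogen end to the methyl-bearing carbon of the alkyne. At the saddle point the reacting atoms form a ring of five atoms. The triple bond of the cyano group takes no part in the change as drawn, and the methyl group stays as it is. The product `C[c:8]1[nH:3][n:5][cH:2][c:6]1C#N` carries no formal charges and holds a new five-membered ring, in which C2-N5 and C6-C8, each drawn as a triple bond in the reactants, are now ring bonds. In that ring C8 bears the methyl group, C6 the cyano group, C2 and N3 one hydrogen each, and N5 no hydrogen. Electronic energies in the gas phase, barriers from the separated molecules; both levels on geometries from B3LYP-D3(BJ)/def2-SVP. This step's barrier reads 10.8 kcal/mol at B3LYP/def2-SVP and 5.6 kcal/mol at B3LYP-D3(BJ)/def2-SVP, a move by -5.2 kcal/mol. That move has a median of -5.8 kcal/mol in its class (103 steps computed alike) and runs from -7.5 kcal/mol to -4.8 kcal/mol in eight of ten: this step lies inside that span. What to allow for on a next step of this class computed alike: 1.7 kcal/mol around the barrier at B3LYP/def2-SVP with the class's median added, as in eight of ten or more of these steps. For this step the sum is 5.0 kcal/mol and the barrier at B3LYP-D3(BJ)/def2-SVP 5.6 kcal/mol: 0.6 kcal/mol apart, within the allowance; taken as it is, the barrier at B3LYP/def2-SVP misses that at B3LYP-D3(BJ)/def2-SVP by 5.2 kcal/mol; this step is one of the 103 steps counted.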